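In the reactant `C=[N:6][CH:5](O)[N:3]=[C:1]=O` the carbon C5 bears a hydroxyl group, a hydrogen and two nitrogen atoms. One of them, N6, is the nitrogen of an imine with a terminal methylene end. The other, N3, is the nitrogen of an isocyanate group, whose central carbon is C1. The atoms N6, C5, N3 and C1 stand in a chain. In the product `C=[N:6][C:1](=O)/[N:3]=[CH:5]/O` the imine nitrogen sits on the carbonyl carbon C1, and C5 is joined to N3 by a double bond while keeping its hydroxyl group. Read off the drawn structures, N6-C1 forms and C5-N6 breaks; N3-C1 drops to a single bond and C5-N3 rises to a double bond. At the transition state the reacting atoms form a ring of four atoms.

The forecaster reasoned that a ring of this size at the saddle point should make the shift costly. It reasoned that the isocyanate carbon is an electrophilic site and that N6, with its lone pair, could serve as the nucleophile. From this pairing one would expect the new bond to C1 to develop ahead of the cleavage at C5. The forecaster thought that the cleavage would be helped by the lone pairs of the hydroxyl oxygen and of N3 pushing toward C5. The forecaster pictured an addition-like stage that would be followed by a ring-opening stage. The forecaster judged that the saddle point should lie midway between the two ends, with the ring partly closed and partly opened. The ease of attack on the isocyanate was expected to offset part of the cost of the small ring.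

Two conventions are needed for following the path: what follows is electronic energy at B3LYP-D3(BJ)/def2-SVP in the gas phase wherever nothing else is named, with each barrier counted from the minimum at the reactant end of the path, and by bond order is meant the Wiberg bond order in the IAO basis, by charge the IAO charge. The thing to look at on the reactant side of the summit is the pair of bonds that N6 makes to its two carbon neighbours. 24% into the stretch of the path in which the bonds change, the electronic energy at B3LYP-D3(BJ)/def2-SVP in the gas phase stands at 24.6 kcal/mol above the minimum at the reactant end of the path; N6-C1 is 1.76 Å long (bond order 0.47), C5-N6 is 1.51 Å long (0.87). The summit of the path comes next. Its height in the calculation is a 29.6 kcal/mol barrier in electronic energy above the minimum at the reactant end of the path at B3LYP-D3(BJ)/def2-SVP in the gas phase. On the same geometries, the second method yields a 29.9 kcal/mol barrier in electronic energy above the minimum at the reactant end of the path at ωB97M-V/def2-TZVP//B3LYP-D3(BJ)/def2-SVP in the gas phase. As to that height, the blind forecast of 35.0 kcal/mol for the barrier in electronic energy above the minimum at the reactant end of the path at B3LYP-D3(BJ)/def2-SVP in the gas phase came out 5.4 kcal/mol too high. Where does the summit stand among the bond changes? The blind forecast that the transition state would be central does not hold: judged by how far the bond changes have come, the transition state is late. Concerning the sequence of the two bonds at N6, the forecast that N6-C1 would change before C5-N6 along the path holds: along the path C5-N6 lags behind N6-C1. On the form of the path as a whole: the forecast that the path would run in two stages does not hold: the path runs in one stage. What remains is the product end of the stretch, where the same two distances from N6 are again the quantities to read. 100% into the stretch of the path in which the bonds change, the electronic energy at B3LYP-D3(BJ)/def2-SVP in the gas phase stands at 12.9 kcal/mol above the minimum at the reactant end of the path; N6-C1 is 1.45 Å long (bond order 0.97), C5-N6 is 2.40 Å long (0.07).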